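In `c1cncc([C@@H:7]([CH:3]=[CH2:8])[O:2][C:9]#[N:5])c1>>c1cncc(/[CH:7]=[CH:3]/[CH2:8][N:5]=[C:9]=[O:2])c1`, look at C7 in the left-hand molecule: it bears one hydrogen, a pyridine ring, the vinyl group of C3 and C8, and O2. The pyridine ring is joined to C7 through a ring carbon one position removed from the carbon next to the ring nitrogen, and none of its six ring atoms takes part in the bond changes. C7 is a stereocentre as drawn. O2 links C7 to the cyano group, in which C9 is triply bonded to N5. C3 bears one hydrogen, and C8 is the methylene end of the vinyl group.

The step drawn here, read from left to right, is a [3,3]-sigmatropic rearrangement of an allylic cyanate or thiocyanate to an isocyanate or isothiocyanate.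

Six atoms take part, and the chain runs from N5 through C9, O2, C7 and C3 to C8. At the saddle point these reacting atoms form a ring of six atoms. N5-C8 forms, joining the two ends of that chain, and O2-C7 breaks. Four further bonds change order while their atoms stay joined. C9-O2 rises to a double bond, N5-C9 drops to a double bond, C7-C3 rises to a double bond, and C3-C8 drops to a single bond. Every hydrogen stays on its carbon.

In `[O:2]=[C:9]=[N:5][CH2:8]/[CH:3]=[CH:7]/c1cccnc1`, C8 is a methylene carrying N5, C9 is doubly bonded to both N5 and O2, and C7 keeps its hydrogen and pyridine ring in a new alkene, drawn trans, in place of its stereocentre.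

Geometries from B3LYP-D3(BJ)/def2-SVP; on them electronic energies in the gas phase, barriers from the reactant at its lowest located minimum. At B3LYP/def2-SVP this step's barrier is 10.9 kcal/mol, at B3LYP-D3(BJ)/def2-SVP 9.4 kcal/mol: a move by -1.5 kcal/mol. The class's own record, 165 steps computed alike: a median move of -1.8 kcal/mol, eight of ten from -2.7 kcal/mol to -0.8 kcal/mol: this step lies inside that span. Add the class's median to a barrier at B3LYP/def2-SVP: in eight of ten or more of these steps the sum lay within 1.0 kcal/mol of the barrier at B3LYP-D3(BJ)/def2-SVP; on a next step of the class allow for as much. On this step itself 10.9 kcal/mol with the median added gives 9.1 kcal/mol, 0.3 kcal/mol from the 9.4 kcal/mol at B3LYP-D3(BJ)/def2-SVP: within that allowance; with nothing added the two barriers lie 1.5 kcal/mol apart; this step is itself among the 165 steps counted.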